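`C[Si](C)(C)C[C:9]1=[CH:8][C@H:6](C)[O:4]1`

A trimethylsilylmethyl group sits on C9 and a methyl group on C6 in the reaction as drawn, `C[Si](C)(C)C[C:9]1=[CH:8][C@H:6](C)[O:4]1>>C[Si](C)(C)C[C:9](/[CH:8]=[CH:6]/C)=[O:4]`. The step drawn here, read from left to right, is a four-electron ring opening of a 2H-oxete. The reactant `C[C@H:6]1[CH:8]=[C:9](C[Si](C)(C)C)[O:4]1` has a four-membered ring of O4, C9, C8 and C6, in which O4 is bonded to both C9 and C6, and C9 and C8 share the double bond of the ring. C6 is the one saturated carbon of that ring: it carries the methyl group and a hydrogen, and it is a stereocentre as drawn. C8 bears a single hydrogen. C9 carries no hydrogen; its substituent outside the ring is the methylene carbon that links it to the silicon atom with its three methyl groups. The product `C/[CH:6]=[CH:8]/[C:9](=[O:4])C[Si](C)(C)C` is an open-chain unsaturated ketone with C9 as its carbonyl carbon. The O4-C6 bond breaks. O4-C9 rises to a double bond, C8-C6 rises to a double bond, and C9-C8 drops to a single bond. The methyl group on C6 and the carbon C9 on C8 stand trans across the new alkene as drawn, and C6 is a stereocentre no longer. The level is B3LYP-D3(BJ)/def2-SVP throughout, and the kind of energy is electronic; each barrier stands above the reactant at its lowest located minimum; a solvent model enters by single points alone, on the geometries optimised in the gas phase. For this step a barrier of 22.3 kcal/mol in the gas phase stands beside one of 21.6 kcal/mol in a conductor-like polarizable continuum model of toluene, a shift of -0.7 kcal/mol with the change of medium. Looking at all 318 counted steps of this class, the median shift of the barrier is -0.9 kcal/mol; eight of ten lie between -1.3 kcal/mol and -0.4 kcal/mol; this step is one of the counted; it lies within that span. Turning to a further step of this class, its barrier in the gas phase less 0.9 kcal/mol stands for the one in the conductor-like model of toluene, the margin being 0.5 kcal/mol (so far does the span reach from its median); that margin is on the change of medium alone; more than half of the median shift is margin here (0.5 kcal/mol of 0.9 kcal/mol): the direction carries to a further step, the size much less so. With this step's own numbers the rule reads 22.3 kcal/mol less 0.9 kcal/mol, or 21.4 kcal/mol, while the conductor-like model of toluene gives 21.6 kcal/mol, so that 0.2 kcal/mol lies between the two, inside the margin; without the 0.9 kcal/mol of the rule the gap is 0.7 kcal/mol.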